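`CCOC(=O)[C:9]1=[C:2](C(F)(F)F)[N:6](C)[C:8](=[O:1])[C:3]1=O`

Put your finger on two bonds, N6-C8 and C8-C3, in the reaction as drawn: `CCOC(=O)[C:9]1=[C:2](C(F)(F)F)[N:6](C)[C:8](=[O:1])[C:3]1=O>>CCOC(=O)[C:9](/[C:2](C(F)(F)F)=[N:6]/C)=[C:3]=O.[C-:8]#[O+:1]`. The step drawn here, read from left to right, is a loss of carbon monoxide from a pyrrole-2,3-dione to an imidoylketene. What is the reactant? It is a five-membered ring of C9, C2, N6, C8 and C3, with a double bond between C9 and C2. What hangs on those atoms? C9 bears the ethyl ester group, C2 the trifluoromethyl group and N6 a methyl group, while C8 and C3 are neighbouring carbonyl carbons, with O1 as the oxygen on C8. Which bonds go? N6-C8 breaks and C8-C3 breaks, and C8 leaves with O1 as carbon monoxide, `[C-:8]#[O+:1]`, where C8-O1 is drawn as a triple bond with a formal minus charge on C8 and a formal plus charge on O1. Does a new link form between atoms that were apart? No, you count no such bond in the drawing. What becomes of the open ends? N6-C2 rises to a double bond, which makes N6 an imine nitrogen. C9-C2 drops to a single bond. C3-C9 rises to a double bond, and C3, with its oxygen, is the middle carbon of the ketene, `CCOC(=O)C(=C=O)/C(=N/C)C(F)(F)F`. What you have on the right is an open chain in place of the ring. The structures are the gas-phase ones throughout, and a solvent model is laid on them in single-point calculations; barriers are heights above the reactant at its lowest located minimum; every barrier here is an electronic energy at B3LYP-D3(BJ)/def2-SVP. For this step a barrier of 43.3 kcal/mol in the gas phase stands beside one of 45.3 kcal/mol in a conductor-like polarizable continuum model of toluene; the shift with the change of medium is +2.0 kcal/mol. In the class as counted, 245 steps, the barrier shifts by a median of +2.8 kcal/mol, in eight of ten steps by +2.1 kcal/mol to +3.2 kcal/mol; this step, itself counted, lies below that span. Should a further step of the class come up, add 2.8 kcal/mol to its barrier in the gas phase to estimate the one in the conductor-like model of toluene, in most cases within 0.7 kcal/mol, the span's greatest distance from the median; the margin takes up the spread of the shift: how near a continuum model comes to a real solvent is another matter. For the step at hand, 43.3 kcal/mol plus 2.8 kcal/mol gives 46.1 kcal/mol, beside 45.3 kcal/mol computed in the conductor-like model of toluene, so that 0.8 kcal/mol lies between the two, outside the margin; with nothing added the gap would be 2.0 kcal/mol.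

How often such an estimate holds was counted on some computed cases of the class; for further cases it may hold less often.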